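The question is which bonds change between the labelled atoms in `C/[N:3]=[CH:1]/[C:6](C(F)(F)F)=[N+:4]=[N-:9]>>C[n:3]1[cH:1][c:6](C(F)(F)F)[n:4][n:9]1`, and how high the barrier of this step is.

The step drawn here, read from left to right, is a ring closure of an alpha-diazoimine to a 1,2,3-triazole.

A methyl group sits on the imine nitrogen N3, which is double-bonded to C1, and C1 bears one hydrogen. C1 is joined by a single bond to the diazo carbon C6, which carries the trifluoromethyl group. The diazo unit runs on from C6 through N4, formally positive, to the terminal N9, formally negative. N3 and N9 stand at the two ends of the open chain N3, C1, C6, N4, N9, and N3-N9 forms as the one new bond. N3-C1 and C6-N4 drop to single bonds, and C1-C6 rises to a double bond. The product `C[n:3]1[cH:1][c:6](C(F)(F)F)[n:4][n:9]1` is new in its five-membered ring of N3, C1, C6, N4 and N9, drawn with no formal charges, in which N3 now bears the methyl group, C1 and N9.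

Both barriers are electronic energies in the gas phase, counted from the reactant at its lowest located minimum, on geometries from B3LYP-D3(BJ)/def2-SVP.

Between M06-2X/def2-TZVP and ωB97M-V/def2-TZVP this step's barrier moves by -2.1 kcal/mol: from 10.7 kcal/mol to 8.6 kcal/mol.

Over 80 steps of the class, computed alike, that change has a median of -2.4 kcal/mol; its middle eight tenths run from -3.0 kcal/mol to -1.9 kcal/mol: this step lies inside that span.

For a next step of this class computed alike, add the class's median to its barrier at M06-2X/def2-TZVP and allow 0.6 kcal/mol either way for the barrier at ωB97M-V/def2-TZVP: in the class itself that held for eight of ten or more of the steps.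

With nothing added this step's barrier at M06-2X/def2-TZVP lies 2.1 kcal/mol from the one at ωB97M-V/def2-TZVP; the class's median brings it to 8.3 kcal/mol, which is 0.3 kcal/mol off: within the allowance.

This step belongs to the 80 steps counted.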